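`C=[C:9](/[N:7]=[CH:2]\C)[CH:4]=O`

Let me pin down what both reactions share. Both reactants carry the same chain: a terminal methylene on C9, a formyl group whose carbon is C4 on C9, and N7 between C9 and C2. In both, the formyl carbon changes its neighbour. C9-C4 breaks. A new bond from C4 to C2 forms. The reacting atoms C9, N7, C2 and C4 make a ring of four atoms at the transition state. The hydrogen member is `C=[C:9](/[N:7]=[CH:2]\C)[CH:4]=O>>C=[C:9]=[N:7][CH:2](C)[CH:4]=O`.

Now the one change. In `C=[C:9]([CH:4]=O)/[N:7]=[CH:2]\C` C2 bears a hydrogen. In `C=[C:9]([CH:4]=O)/[N:7]=[C:2](\C)O` C2 bears a hydroxy group in its place. The change sits directly on an atom that receives the new bond. The methyl group on C2 stays in both.

What does that do to the barrier? What does it do to the new bond at C2, to the breaking bond at C9, and to the charges on the ring atoms?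

I need an energy convention: the level is B3LYP-D3/TZVP in the gas phase and the energies are given in electronic energy, unless something else is named; a barrier is counted from the reactant as the data set optimised it on its own. The energies are the RGD1 data set's own, at B3LYP-D3/TZVP; the set assigned each saddle point to its reaction with a trained classifier and reports no path followed from any of them at a DFT level; bond orders and charges are ours, at B3LYP-D3(BJ)/def2-SVP on the data set's geometries. The calculation gives the answer on the height: from the hydrogen member to the hydroxy member the barrier in electronic energy at B3LYP-D3/TZVP in the gas phase (above the reactant as the data set optimised it on its own) goes up by 2.3 kcal/mol, from 76.1 kcal/mol to 78.4 kcal/mol.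

Next I look at each saddle point. One note on terms: bond orders are Wiberg bond orders in the IAO basis and charges are IAO charges, at B3LYP-D3(BJ)/def2-SVP on the data set's geometries. The hydroxy group stands on C2. I take the forming bond at that atom as my opening question. How far has it come in each member? The calculation finds that the share of its change in bond order that C4-C2 has made at the transition state of the hydrogen member, 38%, and the share of its change in bond order that C2-C4 has made at the transition state of the hydroxy member, 41%, are about the same.

Then the breaking bond, one atom removed from the change. Here the share of its change in bond order that C9-C4 has made at the transition state of the hydrogen member, 65%, and that at the transition state of the hydroxy member, 60%, are about the same.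

Which bond has come further within each member? For the hydrogen member, C9-C4 is further along than C4-C2 at the transition state of the hydrogen member. For the hydroxy member, C9-C4 is further along than C2-C4 at the transition state of the hydroxy member. On where the saddle point lies, the transition state is central in both members.

Now the charges. I take C2 itself, the atom that carries the changed group: the charge on C2 at the transition state of the hydrogen member, -0.07 e, is more negative than that at the transition state of the hydroxy member, 0.29 e. Then the migrating carbon: the charge on C4 at the transition state of the hydroxy member, 0.23 e, is more negative than that at the transition state of the hydrogen member, 0.26 e. Then the carbon it leaves: the charge on C9 at the transition state of the hydrogen member, 0.05 e, and that at the transition state of the hydroxy member, 0.04 e, are about the same.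

What remains is the product side, `C=C=NC(C)C=O` against `C=C=NC(C)(O)C=O`. The calculation finds that the reaction energy in electronic energy at B3LYP-D3/TZVP in the gas phase (between the molecules of the two sides, each as the data set optimised it on its own) for the hydrogen member, 9.0 kcal/mol, is lower than that for the hydroxy member, 15.1 kcal/mol.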